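In `[CH:5]#[N+:7][CH2-:6].CS/[CH:3]=[CH:4]/C>>CS[C@H:3]1[CH2:6][N:7]=[CH:5][C@@H:4]1C`, the alkene carbon C3 bears a methylthio group and the alkene carbon C4 a methyl group, and these two groups stand trans across C4-C3. As drawn, from left to right, this step is a 1,3-dipolar cycloaddition of a nitrile ylide to an alkene. The nitrile ylide is a chain of three atoms: C5 is a terminal carbon with one hydrogen, triple-bonded to N7, which carries the formal positive charge, and C6 is a methylene end with the formal negative charge. C5-C4 forms, joining the terminal carbon of the ylide to the methyl-bearing alkene carbon. C6-C3 forms, joining the methylene end to the sulfur-bearing alkene carbon. C4-C3 drops to a single bond. The carbon-nitrogen triple bond appears as a double bond in the product, which carries no formal charge. The product is a five-membered ring of C3, C6, N7, C5 and C4, in which C3 and C4 are stereocentres. One level serves throughout, B3LYP-D3(BJ)/def2-SVP, and the energies are electronic; nothing was optimised in a solvent model: the gas-phase geometries are kept, and the energy in such a model is computed on them as they are; each barrier stands above the separated molecules. For this step a barrier of 5.0 kcal/mol in the gas phase stands beside one of 7.3 kcal/mol in a conductor-like polarizable continuum model of acetonitrile, a shift of +2.3 kcal/mol with the change of medium. In the class as counted, 166 steps, the median of the shifts is +1.8 kcal/mol, and +0.8 kcal/mol to +2.7 kcal/mol is the span of eight in ten; this step, itself counted, lies within that span. For a further step that belongs to this class, the estimate of the barrier in the conductor-like model of acetonitrile is the value in the gas phase plus 1.8 kcal/mol; that estimate has a margin of 1.0 kcal/mol, the farthest that the span runs from its median; the margin speaks of the shift alone and leaves open whether the continuum model is right; with 1.0 kcal/mol of margin on 1.8 kcal/mol, eight cases of ten share the sign of the shift, while its size runs from +0.8 kcal/mol to +2.7 kcal/mol. With this step's own numbers the rule reads 5.0 kcal/mol plus 1.8 kcal/mol, or 6.8 kcal/mol; in the conductor-like model of acetonitrile the calculation finds 7.3 kcal/mol; the gap, 0.5 kcal/mol, lies inside the margin; without the 1.8 kcal/mol of the rule the gap is 2.3 kcal/mol.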